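The ring of five reacting atoms at the saddle point is where the bonds of this step change, and the reaction as drawn holds all of them: `Clc1cccc([N:4]=[N+:1]=[N-:9])c1.C[C:3](C)=[CH2:8]>>C[C:3]1(C)[N:4](c2cccc(Cl)c2)[N:1]=[N:9][CH2:8]1`.

As drawn, from left to right, this step is a 1,3-dipolar cycloaddition of an azide to an alkene.

Which atoms make up that ring? Three nitrogens come from the azide `[N-:9]=[N+:1]=[N:4]c1cccc(Cl)c1`, and two carbons come from the alkene `[CH2:8]=[C:3](C)C`. Around the ring of reacting atoms the sequence runs N4, N1, N9, C8, C3, and back to N4.

What does the azide bring to it? Its chain of three nitrogens is drawn with two double bonds. N4 is the nitrogen joined to the benzene ring, N1 is the middle atom with a formal plus charge, and N9 is the terminal atom with a formal minus charge. The benzene ring carries one chlorine atom, meta to the carbon that holds N4.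

What does the alkene bring? C3 and C8 are joined by a double bond. C3 carries two methyl groups and no hydrogen. C8 is a methylene end, with two hydrogens and no other group.

Which bonds form? There are two, N4-C3 and N9-C8. Each joins an end of the azide chain to an end of the alkene: the nitrogen with the aryl group goes to the carbon with the two methyl groups, and the bare terminal nitrogen goes to the methylene end.

What happens to the bonds already there? No bond breaks. As drawn, N4-N1 drops to a single bond, and C3-C8 drops to a single bond. N9-N1 is drawn double on both sides of the arrow.

What stands at the reacting atoms in the product `C[C:3]1(C)[CH2:8][N:9]=[N:1][N:4]1c1cccc(Cl)c1`? N4 has three single bonds, to the aryl group, to N1 and to C3. C3 has four single bonds, to the two methyl groups, to N4 and to C8. C8 is joined to C3 and N9 and still has its two hydrogens. N1 and N9 share a double bond, and no atom of the product is drawn with a formal charge.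

How far a bond has come means the share that it has made of its change in Wiberg bond order between the path's two ends; energies are electronic, at B3LYP-D3(BJ)/def2-SVP, in the gas phase, counted from the complex of the two partners.

The barrier comes to 19.9 kcal/mol, the reaction energy to -19.1 kcal/mol.

The saddle point has N4-C3 at 2.27 Å (bond order 0.26) and N9-C8 at 2.06 Å (bond order 0.41).

There the two forming bonds have come 34% of their way on the mean; in its class, 434 steps computed alike, the median is 35% and eight of ten lie between 26% and 39%: this step lies inside that span.

These steps split at their median reaction energy, -21.0 kcal/mol: the more downhill half has its saddle points at a median of 34%, the other half at 37%: in this class the bonds have come less far at the saddle points of the more downhill steps; this step is of the less downhill half.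

The 87 classes computed alike, cut in three by their median reaction energies: in the most downhill third (-107.9 kcal/mol to -31.5 kcal/mol) the classes' saddle points lie at a median of 27%, in the middle third at 39%, in the third at the uphill end (-9.5 kcal/mol to +39.7 kcal/mol) at 51%; this step's class, at -21.0 kcal/mol, is of the middle third; for related steps textbooks know this direction, the more downhill the earlier the saddle point, as the Hammond postulate.

On a next step of this step's class allow for 9 points to either side of the class's median: eight of ten or more of its steps lie within that; less far the more downhill that next step is.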